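Nothing here is taken on trust until it has been counted. The first reaction is drawn as `[C-:7]#[O+:3].C/[C:6](=N/N)[N:1](C)O>>C/[C:6](=N/N)[C:7](=[O:3])[N:1](C)O`, and the second reaction as `C#CN(C)N=[C:8]=[NH:4].[H][H]>>C#CN(C)/N=[CH:8]/[NH2:4]`. Carbon monoxide pushing its way into a carbon-nitrogen bond, a hydrogen molecule adding across a carbon-nitrogen double bond: which of the two has the higher barrier, and is the answer the same in electronic energy and in free energy?

Start with the first reaction, and take its atoms one at a time. Carbon monoxide brings in C7 and O3, drawn with a triple bond between them, a formal negative charge on C7 and a formal positive charge on O3. Its partner is a small open chain with C6 in the middle. C6 carries a methyl group, a double bond to a nitrogen that bears an amino group, and a single bond to N1. N1 in turn carries a methyl group and a hydroxyl group.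

Now look at the product and check it neighbour by neighbour. C7 sits between C6 and N1, and O3 sits on C7 as a carbonyl oxygen. C6 had N1 for a neighbour and now has C7. N1 had C6 for a neighbour and now has C7. C7 had O3 alone and ends with three neighbours. Those connections settle the list: C7-C6 forms, N1-C7 forms and N1-C6 breaks. C7-O3, drawn triple in carbon monoxide, is drawn double in the product, and the formal charges are gone. What stands at the end that was absent at the start is a carbonyl group inside the chain, at the place where a carbon-nitrogen bond used to join the two halves. A sceptic counts the hydrogens too: the methyl groups, the amino group and the hydroxyl group pass through untouched, and every hydrogen stays on the atom that carried it.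

Turn to the second reaction. The organic partner opens with an ethynyl group on a nitrogen that also bears a methyl group. That nitrogen is joined to a further nitrogen, which is double-bonded to C8, and C8 is double-bonded in turn to N4, which bears one hydrogen. The other partner is a hydrogen molecule, Ha joined to Hb.

In the product Hb sits on C8 and Ha sits on N4. The list can be read straight off: C8-Hb forms, N4-Ha forms and Ha-Hb breaks. N4-C8 drops to a single bond, while the bond from C8 to the neighbouring chain nitrogen is still drawn double. What is new at the end is a carbon-hydrogen bond on C8 and an amino group where N4 carried one hydrogen. The ethynyl group and the methyl group stay as they were.

Lay the two accounts side by side. In each reaction two bonds form and one breaks, and one multiple bond is drawn with one line fewer in the product. Each drawing also has a nitrogen-nitrogen bond that stays untouched and a methyl group on a nitrogen, and neither drawing has a ring on either side. The contrasts are just as plain. One reaction opens a bond between heavy atoms and sets a carbon atom into the gap; the other opens the bond of a hydrogen molecule and places its atoms on neighbouring atoms of the chain. Formal charges appear in carbon monoxide alone. The hydroxyl group belongs to the first reaction, the ethynyl group to the second reaction.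

Put the changing bonds of the two drawings next to each other, and one or more of the bonds that form or break in the second reaction end at a hydrogen atom, in the first reaction none does; both start from two molecules and end as one; the two are paired because their electronic barriers lie within 5.0 kcal/mol, their heavy atoms within three, they share no molecule and are not of one class.

Every atom drawn on the left of each arrow reappears on the right, and the counts of carbon, nitrogen, oxygen and hydrogen balance in both drawings.

All barriers here stand at ωB97M-V/def2-TZVP on geometries from B3LYP-D3(BJ)/def2-SVP in the gas phase; each barrier is counted from the separated molecules. A frequency calculation at B3LYP-D3(BJ)/def2-SVP gives the zero-point and thermal terms; the temperature is 298.15 K.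

The first reaction's barrier in kcal/mol: electronic energy 63.3; with zero-point energy 63.8; enthalpy 62.8; free energy (harmonic, 1 atm) 74.7; free energy (low modes after Grimme, 1 M) 72.6.

The barrier of the second reaction, kind by kind, in kcal/mol: 64.4 (electronic energy), 65.8 (with zero-point energy), 64.2 (enthalpy), 72.3 (free energy, harmonic, 1 atm), 70.6 (free energy, low modes after Grimme, 1 M).

At 298.15 K a move of the standard state from 1 atm to 1 M takes 1.9 kcal/mol (RT ln 24.46) off both free-energy barriers: two molecules become one saddle point in each reaction. Apart from the standard state, the last step moves the first reaction's barrier by about -0.2 and the second's by about +0.1 kcal/mol: the low modes' treatment after Grimme.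

In electronic energy the second reaction's barrier is the higher by 1.1 kcal/mol; in free energy (low modes after Grimme, 1 M) the first reaction's is, by 2.0 kcal/mol: the order has turned round. Zero-point energy changes the first reaction's barrier less the second's by -0.9, the step to enthalpy by +0.6, the step to free energy by +3.8 and the last step by -0.4 kcal/mol; a plus raises the first reaction's barrier against the second's. No other step moves the gap as far as the step to free energy does; that step leads in 42 of every 100 pairs of this kind (a hydrogen at the changing bonds in one reaction alone; both from two molecules to one) chosen as this one is, computed alike, in which one step leads at all; the parts of the step to free energy and of zero-point energy have opposite signs. Going from enthalpy to free energy (harmonic, 1 atm) moves the first reaction's barrier by +11.9 and the second reaction's by +8.1 kcal/mol: the first reaction's step is the higher by 3.8 kcal/mol. The first reaction's step from enthalpy to free energy (harmonic, 1 atm), +11.9 kcal/mol, by its parts: +10.5 from translation, +3.0 from rotation, -1.6 kcal/mol from vibrations. Of the second reaction's step of +8.1 kcal/mol from enthalpy to free energy (harmonic, 1 atm), translation gives +8.3, rotation +0.9, the vibrations -1.1 kcal/mol. The gap between the two steps comes from the motion of whole molecules (translation and rotation), 4.3 kcal/mol; 0.5 kcal/mol of it is taken back by the vibrations; in 82 of 100 pairs of this kind in which this step leads the larger of the two differences comes from the motion of whole molecules. In 67 of 100 pairs of this kind the zero-point step is the lower where a hydrogen is among the atoms whose bonds form or break; in this pair it is the other way round; here every pair of the kind is counted, whichever step leads, and only the two zero-point steps are compared.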